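`[Rh+2:3]<-1<-2<-3<-4([O:4]C(C(C)(C)C)=[O:6])(<-[c]5(C)[c]1(C)[c]2(C)[c-]4([c]35C)C)<-[n:2]1c2-c(n(nc1-c1[cH:5]cc(C)o1)CC)nc(=O)n(c2=O)C`

Both sides of the step share a frame: Rh3 stays attached through N2 to a fused pair of nitrogen rings, which carry an ethyl group, a methyl group and carbonyl groups, and through O4 to the carboxyl carbon with its tert-butyl group, while the methyl-bearing furan ring stays joined to the carbon beside N2. The step reads: `[Rh+2:3]<-1<-2<-3<-4([O:4]C(C(C)(C)C)=[O:6])(<-[c]5(C)[c]1(C)[c]2(C)[c-]4([c]35C)C)<-[n:2]1c2-c(n(nc1-c1[cH:5]cc(C)o1)CC)nc(=O)n(c2=O)C>>[Rh+2:3]<-1<-2<-3<-45(<-[O:4]=C(C(C)(C)C)[OH:6])(<-[n:2]6c7c(=O)n(C)c(=O)nc-7n(nc6-c6oc(C)c[c:5]56)CC)<-[c-]5([c]4(C)[c]1(C)[c]3(C)[c]52C)C`. A neural network potential named OrbMol v2 provided the structures and energies. Arrows in the drawing mark ligand atoms that lend electrons to the metal, and neighbouring carbons with arrows are held side-on as one unit. In the starting complex Rh3 bears pentamethylcyclopentadienyl and pivalate. What happens here is a carbon-hydrogen cleavage at rhodium in which a bound carboxylate takes the hydrogen. As drawn, Rh3-C5 and H5-O6 form, and C5-H5 breaks. In the drawing of the end, O6 belongs to a carboxylic acid group, O4 stays on the metal through its carbonyl, and Rh3, N2 and C5 share a new five-membered ring with the furan carbon that bears the nitrogen ring.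

The drawing leaves several questions open. Does the metal reach C5 before anything moves? At the start C5 is within reach of Rh3, a contact that is not drawn. How far along is each changing bond? Before the step Rh3-C5 is 2.58 Å, at the transition state 2.22 Å, after the step 2.03 Å. C5-H5 runs from 1.08 Å before the step to 1.32 Å at the saddle, and H5-O6 goes from 1.31 Å at the saddle to 0.98 Å after the step. The moving hydrogen stands between C5 and O6 at the saddle point, and the metal takes up C5 in the same motion. Do the contacts that stay hold firm? Rh3-O4 passes from 2.06 Å before the step to 2.09 Å at the saddle point and to 2.15 Å after the step. At the saddle point Rh3-N2 reads 2.25 Å; it is 2.18 Å before the step and 2.24 Å after the step. What shape does the metal give the forming ring? The angle O4-Rh3-C5 is 97° at the transition state, and the angle N2-Rh3-C5 is 78° at the saddle point and 78° after the step.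

Which level stands behind the energies? OrbMol v2 approximates ωB97M-V/def2-TZVPD; a small network taught at this level on like steps corrected the electronic energies. What charge does the whole carry, and what do the energies leave aside? The system is a singly charged cation, computed without a counterion. The electronic energies contain no zero-point energy, and a hydrogen moves in this step. The scale is gas-phase electronic energy, from the starting minimum. The step demands a climb of 11.2 kcal/mol to the saddle point. A single starting conformer lies behind the barrier. From which form does that climb count? The barrier starts from the form with one free carboxylate arm, not from the chelate. The second minimum sits 5.3 kcal/mol below the first. Only this step of the cycle was computed.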